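`N#C[C:7](=[CH2:5])[CH-:9][N+:4]#[C:2]c1cccc([N+](=O)[O-])c1`

A: A phenyl ring with a nitro group sits on C2, the cyano group sits on C7, and C5 is a bare methylene end. C9 carries one hydrogen and the formal negative charge, and N4 carries the formal positive charge. The whole step as drawn: `N#C[C:7](=[CH2:5])[CH-:9][N+:4]#[C:2]c1cccc([N+](=O)[O-])c1>>N#C[C:7]1=[CH:9][N:4]=[C:2](c2cccc([N+](=O)[O-])c2)[CH2:5]1`.

B: What changes between the two sides?

A: One bond forms, C2-C5. The product ring has five atoms: C2, N4, C9, C7 and C5. As drawn, C7-C5 drops to a single bond, C9-C7 rises to a double bond, and C2-N4 goes from triple to double. Both formal charges are gone on the right.

B: Then give the step its name.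

A: The step drawn here, read from left to right, is a 1,5-electrocyclisation of a C-vinyl nitrile ylide.

B: How long is the new bond at the transition state, and what does it reach in the product?

A: The optimised structures have C2-C5 at 2.46 Å at the transition state and C2-C5 at 1.51 Å at the product end of the path.

B: How far has that bond come, and where do the bonds around it stand?

A: Bond orders are Wiberg bond orders in the IAO basis and charges are IAO charges, at B3LYP-D3(BJ)/def2-SVP. The calculation has C2-C5 with a bond order of 0.32 at the transition state, and C2-C5 has made 24% of its change in bond order. Along the carbon chain we find C7-C5 with a bond order of 1.51 and C9-C7 with a bond order of 1.26. On the nitrogen side there is C2-N4 with a bond order of 1.87 beside C9-N4 with a bond order of 1.43.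

B: Where does that place the saddle point between the two ends, and how many stages does the path have?

A: The transition state is early, and the path has a single stage.

B: Does charge shift at the two atoms that are joining?

A: The ring-closing carbon on the aryl side has C2 with a charge of -0.03 e at the reactant end of the path and C2 with a charge of 0.05 e at the transition state. The methylene end has C5 with a charge of -0.27 e at the reactant end of the path and C5 with a charge of -0.30 e at the transition state.

B: How high is the climb?

A: The setting, unless another is named: electronic energy, ωB97M-V/def2-TZVP//B3LYP-D3(BJ)/def2-SVP, the gas phase, with a barrier measured from the minimum at the reactant end of the path. The ring closure costs a barrier of 8.9 kcal/mol in electronic energy above the minimum at the reactant end of the path at ωB97M-V/def2-TZVP//B3LYP-D3(BJ)/def2-SVP in the gas phase.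

B: And where does the step end?

A: The five-membered ring comes with a reaction energy that comes to -54.2 kcal/mol in electronic energy between the minima at the two ends of the path at ωB97M-V/def2-TZVP//B3LYP-D3(BJ)/def2-SVP in the gas phase.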